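`CC(C)(C)/[CH:2]=[CH:8]\[O:3][CH2:4]/[CH:9]=[CH:7]/C>>CC(C)(C)[C@H:2]([C@@H:7](C)[CH:9]=[CH2:4])[CH:8]=[O:3]` The reactant as drawn is an ether whose oxygen joins an alkenyl group bearing a tert-butyl group to a butenyl group; the product is an aldehyde with a terminal vinyl group. One bond forms, C2-C7, and one bond breaks, O3-C4, while the reacting atoms close a ring of six atoms in a boat shape at the transition state.

In e, and in the order reactant end of the path, transition state, product end, the labelled atoms bear these IAO charges, at B3LYP-D3(BJ)/def2-SVP: C2 -0.20, -0.18, -0.15; C8 0.04, 0.14, 0.27; O3 -0.34, -0.45, -0.38; C4 -0.03, -0.14, -0.29; C9 -0.17, -0.17, -0.13; C7 -0.12, -0.05, -0.09. O3 is the ether oxygen and C4 the methylene carbon bonded to it, and on the way to the transition state O3 and C4 have become more negative by 0.11 e and 0.11 e: the two largest such shifts among the labelled atoms. C8 is the alkene carbon on the other side of that oxygen, the carbon that ends as the aldehyde carbon, and on the way to the transition state C8 has become more positive by 0.10 e: the largest such shift among the labelled atoms.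

Again reactant end, transition state, product end of the path: the Wiberg orders (IAO basis, at B3LYP-D3(BJ)/def2-SVP) of the bonds that change: C2-C7 0.00, 0.24, 0.94; O3-C4 0.96, 0.33, 0.00; C8-O3 1.04, 1.43, 1.92; C4-C9 1.02, 1.45, 1.97; C2-C8 1.85, 1.49, 0.99; C9-C7 1.92, 1.50, 1.01. O3-C4 is the bond between the ether oxygen and the methylene group, and C2-C7 joins the carbon bearing the tert-butyl group to the carbon bearing the methyl group; among the bonds that form or break the one furthest along at the transition state is O3-C4, which breaks, at 66% of its change in bond order; the one least far along is C2-C7, which forms, at 25%. In the mode that belongs to the single imaginary frequency of 341i cm-1 at the transition state, O3-C4 has the largest share of the stretching of the two forming and breaking bonds: 66%. The Wiberg orders of an atom's own changing bonds, summed at the reactant end of the path, then at the transition state, then at the product end: O3 (O3-C4 and C8-O3): 2.00, 1.76, 1.92, with its lowest value at the transition state; C4 (O3-C4 and C4-C9): 1.98, 1.78, 1.97, with its lowest value at the transition state; C8 (C8-O3 and C2-C8): 2.89, 2.92, 2.91, with less than 0.10 between the three. For the passage from the ether to the aldehyde through the boat-shaped ring, the calculation gives a 38.5 kcal/mol barrier in electronic energy above the reactant at its lowest located minimum at ωB97M-V/def2-TZVP//B3LYP-D3(BJ)/def2-SVP in the gas phase.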